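`Cl[C:8]#[N+:4][O-:6].CC/[CH:9]=[CH:7]/[N+](=O)[O-]>>CC[C@@H:9]1[C:8](Cl)=[N:4][O:6][C@H:7]1[N+](=O)[O-]`

`Cl[C:8]#[N+:4][O-:6].CO/[CH:9]=[CH:7]/[N+](=O)[O-]>>CO[C@H:9]1[C:8](Cl)=[N:4][O:6][C@@H:7]1[N+](=O)[O-]`

Taken from left to right as drawn, the one reaction is a 1,3-dipolar cycloaddition of a nitrile oxide to an alkene and so is the other.

One change separates the two: the ethyl member has an ethyl group on C9 where the methoxy member has a methoxy group. On the left-hand side of each reaction stand two molecules. One, shared by both members, is the nitrile oxide with chlorine on C8: its chain runs C8, N4, O6, with a triple bond C8-N4, a positive formal charge on N4 and a negative one on O6. The other is the alkene, C9 double-bonded to C7, with a nitro group on C7 and the varied group on C9. On the right-hand side of each stands one molecule, a five-membered ring of C9, C8, N4, O6 and C7. Two bonds form, C8-C9 and O6-C7, and they close that ring. No drawn bond breaks outright: C9-C7 drops to a single bond, and C8-N4, triple on the left, is double on the right. The formal charges on N4 and O6 are gone. The varied group sits directly on C9, an atom whose bonds change, on both sides: on the alkene carbon at the left, on the ring carbon between C8 and C7 at the right.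

The four reaction energies are computed at B3LYP-D3(BJ)/def2-SVP for the gas phase; either member's reaction energy is a difference between the separate, relaxed molecules of the two sides: right-hand side less left-hand side; which member has the lower, that is the more negative, reaction energy is said only for differences above 1.0 kcal/mol; neither kind of energy has structures of its own: structures and harmonic frequencies are those of B3LYP-D3(BJ)/def2-SVP; a molecule's zero-point-corrected energy takes in, beside the electronic energy, the energy that its harmonic vibrations keep at absolute zero.

The ethyl member's reaction energy in electronic energy amounts to -52.1 kcal/mol, the methoxy member's to -42.5 kcal/mol, so that the ethyl member lies 9.6 kcal/mol lower.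

The ethyl member has a reaction energy of -48.3 kcal/mol in the zero-point-corrected energy, the methoxy member one of -39.4 kcal/mol: a difference of 8.9 kcal/mol, and the ethyl member lies lower.

The difference, the methoxy member's reaction energy less the ethyl member's, is what a formal exchange would cost or give: the methoxy member's reaction forwards together with the ethyl member's backwards.

The shifts from electronic energy to the zero-point-corrected energy are +3.8 kcal/mol (the ethyl member) and +3.1 kcal/mol (the methoxy member): the difference goes from +9.6 kcal/mol to +8.9 kcal/mol, a change of 0.7 kcal/mol.

For 865 pairs from 961 reactions of the class, the median sizes are 3.8 kcal/mol for the shift of a reaction energy and 0.3 kcal/mol for the change of a difference; in eight pairs out of ten the change stays at 0.6 kcal/mol or less; ranking is possible in electronic energy for 624 pairs: in the zero-point-corrected energy the ranking comes out the same in 595, opposite in none, too close to call in 29; this pair was itself counted.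

Given a further pair from this class, take the difference as it stands in electronic energy and use that value in the zero-point-corrected energy: eight pairs out of ten stay within 0.6 kcal/mol; of the 624 ranked pairs the ranking survives in 595; one reaction energy alone shifts by 3.8 kcal/mol in the median, at least double the 0.3 kcal/mol of a difference; the accuracy of the harmonic treatment is not what these counts test.

For this pair the rule is off by 0.7 kcal/mol, a miss outside the 0.6 kcal/mol that covers eight pairs in ten; and the ethyl member keeps the lower reaction energy from electronic energy to the zero-point-corrected energy.

How often such an estimate holds was counted on some computed cases of the class; for further cases it may hold less often.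

B3LYP-D3(BJ)/def2-SVP puts the electronic reaction energies too high: on the same geometries ωB97M-V/def2-TZVP gives -59.8 kcal/mol for the ethyl member and -51.4 kcal/mol for the methoxy member.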